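Start at the reactant end of the path, where every bond is still as drawn on the left of this scheme: `C[C:9](=[O:6])[C:2](c1ccco1)=[C:3]=[O:1].CO[C:4]#[CH:7]>>CO[c:4]1[o:6][c:9](C)[c:2](-c2ccco2)[c:3](=[O:1])[cH:7]1`. As drawn, from left to right, this step is a [4+2] cycloaddition of an alpha-oxoketene with an alkyne to a 4H-pyran-4-one.

I read this the way I read any scheme on a whiteboard, one partner at a time and atom by atom. The ketene partner is `C[C:9](=[O:6])[C:2](c1ccco1)=[C:3]=[O:1]`. Walking along its chain, a methyl group sits on C9, C9 carries O6 as an acetyl oxygen, C9 is joined by a single bond to C2, C2 is double-bonded to C3, and C3 is double-bonded to O1. C2 also carries a furan ring, attached through the ring carbon next to the furan oxygen, and it bears no hydrogen. The alkyne partner is `CO[C:4]#[CH:7]`. Its C4 carries a methoxy group through the oxygen, its C7 carries a hydrogen, and a triple bond joins C4 to C7.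

Now to the connections that have to be made. Two bonds form. O6-C4 is a new bond from the acetyl oxygen to the alkyne carbon with the methoxy group. C3-C7 is a new bond from the ketene carbon to the alkyne carbon with the hydrogen. Nothing on the drawing breaks outright; the rest is a reshuffling of bonds along the chain. O6-C9 drops to a single bond, C9-C2 rises to a double bond, and C2-C3 drops to a single bond. C4-C7, drawn triple in the alkyne, ends up as a bond of the new ring.

The product is `CO[c:4]1[cH:7][c:3](=[O:1])[c:2](-c2ccco2)[c:9](C)[o:6]1`, which has a six-membered ring with one oxygen in it. Going round that ring from the oxygen, the atoms are O6, C4, C7, C3, C2 and C9, and then back to O6. Each ring position can be read straight off the drawing: the methoxy group stays on C4, the hydrogen stays on C7, O1 stands on C3 as the ring carbonyl oxygen, the furan ring stays on C2, and the methyl group stays on C9.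

At B3LYP-D3(BJ)/def2-SVP in the gas phase: electronic energies, counted from the complex of the two partners; a bond's progress is the share made of its change in Wiberg bond order between the path's two ends. 12.8 kcal/mol up to the saddle point, -70.1 kcal/mol from end to end of the path. The saddle point has O6-C4 at 2.62 Å (bond order 0.03) and C3-C7 at 2.11 Å (bond order 0.31). At the saddle point the two forming bonds have come 15% of their way on the mean; its class, 244 steps computed alike, has a median of 24%, with eight of ten from 15% to 27%: this step lies at the lower edge of that span, within a point of its end. Up to a reaction energy of -58.4 kcal/mol, their median, these steps make up the more downhill half, with saddle points at a median of 23%; the other half at 25%: in this class the bonds have come less far at the saddle points of the more downhill steps; this step is of the more downhill half. Three classes, computed alike and ordered by their median reaction energies, each with that median and, behind it, the median of how far the bonds have come at its saddle points: this step's class, 244 steps: -58.4 kcal/mol, 24%; a 1,3-shift of boron from carbon to oxygen in an alpha-boryl ketone, 59 steps: -13.4 kcal/mol, 52%; a retro-Diels-Alder loss of an alkene from a bicyclooctadiene to an arene, 114 steps: -5.2 kcal/mol, 51%. In 0 of every 100 steps of this step's class the bond that stands in O6-C4's place is further along at the saddle point than the one in C3-C7's, in 67 the other way round; in 33 the two are level or no call can be made; in this step C3-C7 is the further along. In this step's class the bonds have come within 9 points of the class's median in eight of ten or more of the steps: so much to allow for on a next step of the class; less far the more downhill that next step is.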